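I start with the drawing: `CS(=O)(=O)[N:6]=[N+:2]=[N-:3].C[C:4]#[C:1]c1cccc(C#N)c1>>CS(=O)(=O)[n:6]1[n:2][n:3][c:4](C)[c:1]1-c1cccc(C#N)c1`. N6 carries the methylsulfonyl group. C1 carries a benzene ring, and that ring has a cyano group meta to the triple bond. C4 carries a methyl group. Both alkyne carbons bear a substituent. Two bonds must form: N6-C1 and N3-C4. None is drawn as breaking. The product ring has five atoms: three nitrogens and two carbons.

The step drawn here, read from left to right, is a 1,3-dipolar cycloaddition of an azide to an alkyne.

Next comes the forecaster's reasoning, and I commit it to the page before any number. The forecaster reasoned that the sulfonyl group would pull electron density out of the azide. The forecaster thought this would make the azide a better partner for the alkyne. The forecaster judged the alkyne to be roughly electroneutral. The forecaster expected an internal alkyne to react more slowly than a terminal one. It reasoned that such an alkyne would need more distortion to reach the transition state. The forecaster concluded that sulfonyl activation would lower the barrier of an unactivated internal alkyne somewhat. The forecaster reasoned that turning two pi bonds into two sigma bonds in a new ring would make the reaction energy strongly negative. It thought the electron-poor sulfonyl substituent and the adjacent aryl and methyl groups would temper that gain slightly.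

Now I need energies. Energies are given in electronic energy at ωB97M-V/def2-TZVP//B3LYP-D3(BJ)/def2-SVP in the gas phase, unless something else is named, and a barrier is counted from the separated molecules.

I go to the saddle point and keep its structure fixed while the method changes. The barrier in electronic energy above the separated molecules in the gas phase, always with the saddle point and the minima on both sides as optimised at B3LYP-D3(BJ)/def2-SVP, comes to 14.5 kcal/mol at B3LYP-D3(BJ)/def2-SVP, 18.5 kcal/mol at B3LYP-D3(BJ)/def2-TZVP, 25.0 kcal/mol at M06-2X/def2-TZVP and 21.2 kcal/mol at ωB97M-V/def2-TZVP.

For the height of the climb, the blind forecast of 24.0 kcal/mol for the barrier in electronic energy above the separated molecules at ωB97M-V/def2-TZVP//B3LYP-D3(BJ)/def2-SVP in the gas phase lies 2.8 kcal/mol over the calculated value.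

I take the first comparison now: going from B3LYP-D3(BJ)/def2-SVP to B3LYP-D3(BJ)/def2-TZVP//B3LYP-D3(BJ)/def2-SVP, in electronic energy in the gas phase, raises the barrier, counted from the separated molecules, by 4.0 kcal/mol.

The second comparison starts from the same place: going from B3LYP-D3(BJ)/def2-SVP to M06-2X/def2-TZVP//B3LYP-D3(BJ)/def2-SVP, in electronic energy in the gas phase, raises the barrier, counted from the separated molecules, by 10.5 kcal/mol.

Where does the step lead? I begin with the level of the geometry. The path ends with a -53.7 kcal/mol reaction energy in electronic energy between the minima at the two ends of the path at B3LYP-D3(BJ)/def2-SVP in the gas phase. The calculation finds a -55.8 kcal/mol reaction energy in electronic energy between the minima at the two ends of the path at ωB97M-V/def2-TZVP//B3LYP-D3(BJ)/def2-SVP in the gas phase. The separated molecules give a -62.4 kcal/mol reaction energy in electronic energy between the separate, relaxed molecules of the two sides at ωB97M-V/def2-TZVP//B3LYP-D3(BJ)/def2-SVP in the gas phase.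

The blind forecast of -52.0 kcal/mol for the reaction energy in electronic energy between the separate, relaxed molecules of the two sides at ωB97M-V/def2-TZVP//B3LYP-D3(BJ)/def2-SVP in the gas phase lies 10.4 kcal/mol over the calculated value.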